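The bonds at stake in `O=C1CC[N+:5](=[CH2:8])[N-:4]1.c1cncc(C[C:2]#[CH:9])c1>>O=C1CC[N:5]2[CH2:8][C:2](Cc3cccnc3)=[CH:9][N:4]12` are C8-C2 and N4-C9, which form, C8-N5, which drops to a single bond, and C2-C9, which drops to a double bond. As drawn, from left to right, this step is a 1,3-dipolar cycloaddition of an azomethine imine to an alkyne. The azomethine imine `[CH2:8]=[N+:5]1CCC(=O)[N-:4]1` is built on a five-membered ring of two adjacent nitrogen atoms, a carbonyl carbon and two methylene carbons. N4 carries the formal negative charge and is bonded to N5 and to the carbonyl carbon. N5 carries the formal positive charge and is bonded to a ring methylene carbon and, by a double bond, to C8, an exocyclic carbon with two hydrogens. The alkyne `[CH:9]#[C:2]Cc1cccnc1` is terminal: C9 bears one hydrogen, and C2 bears a methylene group that links it to a pyridine ring, at a ring carbon meta to the ring nitrogen. The product `O=C1CC[N:5]2[CH2:8][C:2](Cc3cccnc3)=[CH:9][N:4]12` contains a new five-membered ring of N4, N5, C8, C2 and C9, fused to the original ring through N4 and N5. In this product C8 is a methylene carbon between N5 and C2, C2 bears the pyridylmethyl group, C9 bears one hydrogen and is bonded to N4, and N4 and N5 carry no formal charge. Gas phase, electronic energies, barriers from the separated molecules; the geometries come from B3LYP-D3(BJ)/def2-SVP. 10.9 kcal/mol at M06-2X/def2-TZVP, 9.2 kcal/mol at ωB97M-V/def2-TZVP: this step's barrier moves by -1.7 kcal/mol between the two. The moves of 392 steps computed alike in its class have the median -1.1 kcal/mol; between -1.6 kcal/mol and -0.5 kcal/mol fall eight of ten moves: this step lies under the lower end of that span. The class's median added to the barrier at M06-2X/def2-TZVP estimates the barrier at ωB97M-V/def2-TZVP for a next step computed alike, 0.6 kcal/mol being the allowance: of the steps counted, eight of ten or more bear that out. Before anything is added, this step's two barriers stand 1.7 kcal/mol apart; after the median is added the sum, 9.8 kcal/mol, stands 0.6 kcal/mol away, within the allowance; that allowance is the span's longer side from the median: a step can lie beyond the end nearer the median and within the allowance. This step belongs to the 392 steps counted.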